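You asked how steep this step is, and the drawing comes first. `[Pd+:5](<-[P:6](C)(C(C)(C)C)C(C)(C)C)([c:1]1ccc2c(Cc3cccc(C(O)=O)n3)c(nn2c1)C(C)(C)C)<-[OH:4][B-:3]1([c:2]2ccc(cc2)F)OCCO1>>[Pd:5]([c:2]1ccc(cc1)F)(<-[P:6](C(C)(C)C)(C(C)(C)C)C)([c:1]1ccc2n(c1)nc(c2Cc1cccc(n1)C(=O)O)C(C)(C)C)<-[OH:4][B:3]1OCCO1` Start at the far end, at the carboxylic acid on a pyridine ring. A methylene group links that pyridine to a fused pair of rings, a six-membered ring and a five-membered ring that share a nitrogen, and the five-membered ring also carries a tert-butyl group. C1 lies on the six-membered ring and is bonded to Pd5, which has a formal positive charge. Pd5 carries di-tert-butylmethylphosphine through P6. O4, a hydroxyl oxygen, gives its electrons to Pd5 and is bonded to B3, which has a formal negative charge. B3 sits in a five-membered ring with the two oxygens of ethylene glycol, and it holds C2, the ipso carbon of a para-fluorophenyl ring. C2 already touches Pd5 at the start, though the drawing shows no bond between the two. In kind, the step is a transmetalation from a bound boronate. C2 leaves B3 for Pd5. The neural network potential OrbMol v2 produced the geometries and energies.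

The forecaster, who saw only the drawing, took the cationic palladium for a square-planar centre with the phosphine facing the ipso carbon and the hydroxyl oxygen facing the heteroaryl carbon. It judged that the tether through O4 left little to reorganise, and that the aryl ring only had to slide from boron to palladium through a four-membered ring of Pd5, O4, B3 and C2. It saw strong driving forces in an electron-rich boronate handing a carbanion-like aryl group to an electrophilic cationic metal, which cancelled the charge separation in the gas phase. It also reasoned that the small glycol ring kept the boron oxygens donating, which let boron relax toward a planar centre, and it gave the para fluorine almost no say. On the other side it counted the tert-butyl groups crowding the site, the strong donor opposite C2, the turn the aryl ring had to make to point its ipso lobe at the metal, and the strain of the four-membered ring. Weighing these, it settled on a modest barrier and a saddle point somewhat early to central, with C2 bridging palladium and boron. It kept O4 attached to both metal and boron throughout.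

Now the calculation. Barriers start from the starting minimum, in gas-phase electronic energy. The answer to your question is a climb of 11.6 kcal/mol to the saddle point. A single initial conformer lies behind the barrier. The end lies at -0.1 kcal/mol against the start, which counts as level. On the barrier the forecaster said 10.5 kcal/mol, which is 1.1 kcal/mol too low. The potential aims to copy ωB97M-V in def2-TZVPD. At the transition state C2 stands opposite P6, and O4 opposite C1. Start with the carbon arriving at the metal. Pd5-C2 reads 2.14 Å in the transition state, against 2.35 Å at the start and 2.04 Å at the end. The guess for the forming bond at the transition state, 2.22 Å, turned out 0.08 Å too long. Then follow the same carbon on its boron side. C2-B3 is 1.64 Å at the start and 2.01 Å in the transition structure. On the breaking bond at the saddle point the forecaster offered 1.90 Å, which is 0.11 Å too short. Two other contacts on the metal come next. At the start Pd5-O4 is 2.13 Å, at the saddle point 2.17 Å. At the transition state Pd5-C1 reads 1.98 Å; it is 1.98 Å at the start and 1.97 Å at the end. Two angles complete the picture. The angle C1-Pd5-O4 is 173° at the start, 170° in the transition structure and 174° at the end, and the angle C1-Pd5-C2 reads 91° at the saddle point, against 105° at the start and 85° at the end. Just this one step of the cycle was computed.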